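Let us start with what we can read off the board: `COC[C:7](=[O:2])/[CH:5]=[C:4](/C)[O:3][CH:6]=O>>COC/[C:7]([O:2][CH:6]=O)=[CH:5]/[C:4](C)=[O:3]`. On the left, C7 carries the ketone oxygen O2 and a methoxymethyl group, C5 carries one hydrogen, and C4 carries a methyl group and O3. That oxygen O3 holds the formyl carbon C6. On the right, the formyl carbon sits on O2, while C4 carries the methyl group and O3 as a carbonyl oxygen.

As drawn, from left to right, this step is a 1,5-shift of an acyl group between the two oxygens of an enol ester of a 1,3-dicarbonyl compound.

Laying the two sides against each other, we see that O2-C6 forms and O3-C6 breaks. C7-C5 and C4-O3 each rise to a double bond, while O2-C7 and C5-C4 each drop to a single bond.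

What might this cost? The forecaster pictured O2 attacking C6 while C6 went partly tetrahedral with both oxygens attached. It reasoned that the reactant already kept O2 close to C6. The cost was expected to come from a partial loss of conjugation in the enone. The forecaster reasoned that the small formyl group should keep that cost in check.

And where should the step end? The forecaster argued that a methyl group and a methoxymethyl group merely traded places between the ketone carbon and the enol carbon. It thought that a methyl group should stabilise a carbonyl somewhat better. The withdrawing methoxymethyl group should sit more comfortably on the enol ester carbon. The right side was expected to come out slightly below the left.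

Now we need energies. What follows is electronic energy at ωB97M-V/def2-TZVP on geometries from B3LYP-D3(BJ)/def2-SVP in the gas phase wherever nothing else is named, with each barrier counted from the reactant at its lowest located minimum.

For the climb to the saddle point, the calculation gives a 12.8 kcal/mol barrier in electronic energy above the reactant at its lowest located minimum at ωB97M-V/def2-TZVP//B3LYP-D3(BJ)/def2-SVP in the gas phase. The blind forecast of 27.0 kcal/mol for the barrier in electronic energy above the reactant at its lowest located minimum at ωB97M-V/def2-TZVP//B3LYP-D3(BJ)/def2-SVP in the gas phase lies 14.2 kcal/mol over the calculated value.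

Next we hold the geometries and vary the level. With the saddle point and the minima on both sides kept as optimised at B3LYP-D3(BJ)/def2-SVP, the barrier in electronic energy above the reactant at its lowest located minimum in the gas phase comes to 11.6 kcal/mol at B3LYP-D3(BJ)/def2-SVP, 11.2 kcal/mol at B3LYP-D3(BJ)/6-31G(d), 11.0 kcal/mol at B3LYP-D3(BJ)/def2-TZVP, 10.7 kcal/mol at PBE0-D3(BJ)/def2-SVP and 12.8 kcal/mol at ωB97M-V/def2-TZVP.

We can take these one at a time against the level of the geometries. Staying with the same functional, in electronic energy in the gas phase, the change from B3LYP-D3(BJ)/def2-SVP to B3LYP-D3(BJ)/6-31G(d)//B3LYP-D3(BJ)/def2-SVP moves the barrier, counted from the reactant at its lowest located minimum, by 0.4 kcal/mol, which counts as about the same. With a further basis set, in electronic energy in the gas phase, the change from B3LYP-D3(BJ)/def2-SVP to B3LYP-D3(BJ)/def2-TZVP//B3LYP-D3(BJ)/def2-SVP moves the barrier, counted from the reactant at its lowest located minimum, by 0.6 kcal/mol, which counts as about the same. Changing the functional, in electronic energy in the gas phase, the change from B3LYP-D3(BJ)/def2-SVP to PBE0-D3(BJ)/def2-SVP//B3LYP-D3(BJ)/def2-SVP moves the barrier, counted from the reactant at its lowest located minimum, by 0.9 kcal/mol, which counts as about the same.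

Where does the step lead? We write down a reaction energy in electronic energy between the minima at the two ends of the path at ωB97M-V/def2-TZVP//B3LYP-D3(BJ)/def2-SVP in the gas phase that comes to 0.7 kcal/mol. We also note a reaction energy in electronic energy between the minima at the two ends of the path at B3LYP-D3(BJ)/def2-SVP in the gas phase that comes to 1.1 kcal/mol. We add a reaction energy in electronic energy between the separate, relaxed molecules of the two sides at ωB97M-V/def2-TZVP//B3LYP-D3(BJ)/def2-SVP in the gas phase that comes to 0.7 kcal/mol. The blind forecast of -1.0 kcal/mol for the reaction energy in electronic energy between the separate, relaxed molecules of the two sides at ωB97M-V/def2-TZVP//B3LYP-D3(BJ)/def2-SVP in the gas phase lies 1.7 kcal/mol under the calculated value and counts as a hit.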